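What sits on the reacting atoms? The reaction as drawn is `OO[C:3]1([OH:9])N[CH2:6]1.[CH2:1]=[CH2:2]>>OO[C:3](N[CH2:6][CH2:2][CH3:1])=[O:9]`. In this step, as in every member of its class, a carbon-carbon bond forms, a carbon-hydrogen bond forms, a carbon-carbon bond breaks, a hydrogen-oxygen bond breaks, a carbon-oxygen single bond becomes a double bond and a carbon-carbon double bond becomes a single bond; the members are steps that start from two molecules, all from a public data set and recomputed here. Of a structure only the changing bonds, and which of them have an atom in common, decide on membership; 10 non-hydrogen atoms is the largest member's size.

What is the ring molecule? `OO[C:3]1([OH:9])[CH2:6]N1` is a three-membered ring of C3, C6 and a nitrogen that carries one hydrogen. C3 bears two groups outside the ring: the hydroxy group, whose oxygen O9 holds H9, and a hydroperoxy group. C6 is a methylene carbon, bonded to C3 and to the ring nitrogen.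

What is its partner? `[CH2:1]=[CH2:2]` is ethene, with the double bond C2-C1 and two hydrogens on each carbon.

Which bonds are lost? C6-C3 breaks, and the three-membered ring opens there. O9-H9 breaks, and the hydroxy oxygen gives up its hydrogen.

Which bonds are new, and which change their order? C6-C2 forms and joins the methylene carbon of the ring molecule to one end of ethene. C1-H9 forms at the other end. C2-C1 drops to a single bond, and C3-O9 rises to a double bond. At the saddle point, the reacting atoms form a ring of six atoms: C1, C2, C6, C3, O9 and H9.

What is new in the product? In `[CH3:1][CH2:2][CH2:6]N[C:3](=[O:9])OO`, C3 now bears the carbonyl oxygen O9, the nitrogen and the hydroperoxy group. C6 bears the nitrogen and C2, and C1 closes the new propyl chain as a methyl group holding H9.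

B3LYP-D3(BJ)/def2-SVP for energies, geometries and harmonic frequencies alike, ideal gases at 298.15 K and 1 atm each; in this class two molecules meet at the saddle point, and barriers count from the separated molecules. The Gibbs free energy of activation is the electronic barrier plus the changes in zero-point energy and thermal enthalpy, plus the entropy term, which is minus the temperature times the change in entropy. For this step the calculation gives 37.2 kcal/mol in electronic energy and 46.8 kcal/mol in free energy: its correction is +9.6 kcal/mol. At the saddle point the two partners travel and tumble as one body; the free motion that is lost shows in the entropy term, +11.8 kcal/mol by itself. 67 of this class's steps give a median correction of +9.3 kcal/mol; their middle four fifths span +7.6 kcal/mol to +10.8 kcal/mol; the step told here lies inside that range. A margin of 1.7 kcal/mol around the electronic barrier plus 9.3 kcal/mol took in at least four in five of these steps: keep it for a further step. For this step the sum is 46.5 kcal/mol, the computed barrier 46.8 kcal/mol: a gap of 0.3 kcal/mol, inside the margin. With the geometries unchanged, a better level, ωB97M-V/def2-TZVP, gives this step an electronic barrier of 46.6 kcal/mol.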